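What the forecaster could see: the drawn structures, which bonds change, the level, the medium and the question asked. What it could not see: any number from the calculation. So these notes start from the drawing, as it did.

The step as drawn: `C/[N+:3]([CH2-:2])=[CH:1]\c1ccc([N+](=O)[O-])cc1.Br[C:8]#[CH:5]>>C[N:3]1[CH2:2][CH:5]=[C:8](Br)[C@H:1]1c1ccc([N+](=O)[O-])cc1`.

As drawn, from left to right, this step is a 1,3-dipolar cycloaddition of an azomethine ylide to an alkyne.

Partner A is `[CH2-:2]/[N+:3](C)=[CH:1]/c1ccc([N+](=O)[O-])cc1`, which bears C1, C2 and N3, and partner B is `[CH:5]#[C:8]Br`, which bears C5 and C8.

Reading the drawing: N3 carries a methyl group and sits between C1 and C2. C1 carries a hydrogen and the para-nitrophenyl group, and C2 is a methylene end. In partner B, C8 carries the bromine and C5 carries a hydrogen. Two bonds form, C1-C8 and C2-C5, and a five-membered ring closes through N3, C2, C5, C8 and C1. C1-N3 drops to a single bond. The C8-C5 triple bond is drawn double in the product, with the bromine staying on C8.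

Now the forecaster's reasoning. The forecaster reasoned that the nitrogen-methylated ylide would have a high occupied frontier orbital. It expected electrons to flow from that orbital into the empty orbital of the alkyne. It reasoned that the para-nitrophenyl group on C1 would take up part of the negative charge. The forecaster thought that C2, the bare methylene end, would then be the more nucleophilic terminus. It expected the bromine to lower the empty orbital of the alkyne a little. The forecaster pictured C5 as the open terminal carbon. It concluded that C2-C5 should be the shorter forming bond at the transition state. C1-C8 should stay longer, since the carbon bearing the aryl group would have to pyramidalize. On the energy, weak activation of the alkyne should work against the reaction, and the ylide, which the forecaster mistook for unstabilized although the para-nitrophenyl group partly stabilizes it, should keep the climb in check. With both forming bonds long and the alkyne only mildly bent, the forecaster expected an early transition state.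

Now the calculation. Convention, noted once: the setting, unless another is named: electronic energy with zero-point energy, ωB97X-D/def2-TZVP//B3LYP-D3(BJ)/def2-SVP, the gas phase, with a barrier measured from the separated molecules.

The climb from the two molecules to the saddle point comes out as a barrier of 2.2 kcal/mol at ωB97X-D/def2-TZVP//B3LYP-D3(BJ)/def2-SVP in the gas phase, in electronic energy with zero-point energy, above the separated molecules.

The blind forecast of 12.0 kcal/mol for the barrier in electronic energy with zero-point energy above the separated molecules at ωB97X-D/def2-TZVP//B3LYP-D3(BJ)/def2-SVP in the gas phase turned out 9.8 kcal/mol too high.

Across the full step, the calculation has a -87.3 kcal/mol reaction energy at ωB97X-D/def2-TZVP//B3LYP-D3(BJ)/def2-SVP in the gas phase, in electronic energy with zero-point energy, between the separate, relaxed molecules of the two sides.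

Back to the saddle point, partner by partner. The electronic distortion energy of partner A at B3LYP-D3(BJ)/def2-SVP in the gas phase, 3.6 kcal/mol, is smaller than that of partner B, 7.2 kcal/mol. The contact between them comes to an electronic interaction energy of -13.2 kcal/mol between the two distorted partners at the transition state at B3LYP-D3(BJ)/def2-SVP in the gas phase.

Now the geometry, one forming bond at a time. The bond from the aryl-bearing carbon to the bromine-bearing carbon shows a C1-C8 distance of 2.59 Å at the transition state.

The forecast of 2.45 Å for C1-C8 turned out 0.14 Å too short, which counts as a hit.

The bond from the methylene end to the terminal alkyne carbon shows a C2-C5 distance of 2.47 Å.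

The forecast of 2.25 Å for C2-C5 turned out 0.22 Å too short.

Side by side, C2-C5 at the transition state, 2.47 Å, is shorter than C1-C8, 2.59 Å. For scale, the finished ring has a C1-C8 distance of 1.51 Å at the product end of the path and a C2-C5 distance of 1.50 Å.

Distances alone leave open how far the bonding has come, so bond orders next. Definition for later reference: by bond order is meant the Wiberg bond order in the IAO basis, by charge the IAO charge, at B3LYP-D3(BJ)/def2-SVP. The bond order of C1-C8 at the transition state, 0.15, and that of C2-C5, 0.20, are about the same. The bonds that carry over from the partners show C1-N3 with a bond order of 1.27 at the transition state, C8-C5 with a bond order of 2.63 and C2-N3 with a bond order of 1.37.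

Now the relation between the two new bonds. At the transition state, C2-C5 and C1-C8 are about equally far along, and the calculation assigns a synchronicity of 0.88 at the transition state. The path runs in one stage.

And the progress of each new bond along the path: C1-C8 has made 15% of its change in bond order at the transition state, and C2-C5 has made 19% of its change in bond order. The two forming bonds have made 17% of their change in bond order on average.

The blind forecast that the transition state would be early holds: the transition state is early.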